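`CC[C:9](=[O:1])/[C:4](F)=[C:8](/C)[O:3][C:7](C)=O`

How high is the barrier for moving the acetyl group from O3 to O1, and which other quantity changes along with it when the group on C4 is varied across six members?

All six members undergo the same step, written here for the fluoro member: `CC[C:9](=[O:1])/[C:4](F)=[C:8](/C)[O:3][C:7](C)=O>>CC/[C:9]([O:1][C:7](C)=O)=[C:4](\F)[C:8](C)=[O:3]`. The reactant `CC[C:9](=[O:1])/[C:4](F)=[C:8](/C)[O:3][C:7](C)=O` has a carbonyl group at C9, with O1 as its oxygen, and a double bond between C4 and C8. O3 joins C8 to the acetyl carbon C7. In this step O1-C7 forms and O3-C7 breaks, and C7 passes from one oxygen to the other. Along the chain, C9-C4 rises to a double bond and C8-O3 rises to a double bond, while O1-C9 drops to a single bond and C4-C8 drops to a single bond. The product `CC/[C:9]([O:1][C:7](C)=O)=[C:4](\F)[C:8](C)=[O:3]` carries the ester oxygen on C9 and the carbonyl group at C8.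

The members differ only in the group on C4. That atom is bonded to C9 and C8, and it is bonded to none of O1, O3 and C7. Three groupings can be read from the drawings. The fluoro, bromo and chloro members place a halogen directly on C4, as in `CCC(=O)/C(Br)=C(/C)OC(C)=O` and `CCC(=O)/C(Cl)=C(/C)OC(C)=O`. The ethoxy member `CCO/C(C(=O)CC)=C(\C)OC(C)=O` places an oxygen there. The trifluoromethyl member `CCC(=O)/C(=C(/C)OC(C)=O)C(F)(F)F` and the methyl member `CCC(=O)/C(C)=C(/C)OC(C)=O` place a carbon there.

How high each barrier stands is the next question. Throughout, barriers are counted from the reactant at its lowest located minimum; unless something else is named they are given in electronic energy, in the gas phase, at ωB97M-V/def2-TZVP//B3LYP-D3(BJ)/def2-SVP. The calculation arranges the six members as follows, in rising order of the barrier in electronic energy above the reactant at its lowest located minimum at ωB97M-V/def2-TZVP//B3LYP-D3(BJ)/def2-SVP in the gas phase: the trifluoromethyl member, 11.7 kcal/mol; the bromo member, 14.4 kcal/mol, and the methyl member, 14.4 kcal/mol, and the chloro member, 14.8 kcal/mol, about the same; the ethoxy member, 16.4 kcal/mol; the fluoro member, 18.0 kcal/mol. These barriers span a range of 6.3 kcal/mol between the lowest and the highest value of the barrier in electronic energy above the reactant at its lowest located minimum at ωB97M-V/def2-TZVP//B3LYP-D3(BJ)/def2-SVP in the gas phase in the series. Beside it stands a range of 5.7 kcal/mol between the lowest and the highest value of the barrier in electronic energy above the reactant at its lowest located minimum at B3LYP-D3(BJ)/def2-SVP in the gas phase in the series.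

Which quantity changes from member to member along with the barrier? Take the reaction energy of the step first. In rising order of the reaction energy in electronic energy between the separate, relaxed molecules of the two sides at ωB97M-V/def2-TZVP//B3LYP-D3(BJ)/def2-SVP in the gas phase: the trifluoromethyl member, 0.1 kcal/mol, and the bromo member, 0.3 kcal/mol, and the chloro member, 0.3 kcal/mol, and the fluoro member, 0.4 kcal/mol, and the ethoxy member, 0.6 kcal/mol, and the methyl member, 0.6 kcal/mol, about the same.

The bonds to C7 and the charges at the transition state come next, and here by bond order is meant the Wiberg bond order in the IAO basis, by charge the IAO charge, at B3LYP-D3(BJ)/def2-SVP. How far have the two bonds come at that point? The transition state is central in all six members. Among the members with a halogen on C4, O1-C7 at the transition state of the fluoro member, 1.76 Å, and O3-C7, 1.76 Å, are about the same, and O1-C7 at the transition state of the chloro member, 1.76 Å, and O3-C7, 1.74 Å, are about the same. The bromo member completes that group: O1-C7 at the transition state of the bromo member, 1.74 Å, and O3-C7, 1.76 Å, are about the same. With a carbon on C4, O1-C7 at the transition state of the trifluoromethyl member, 1.73 Å, and O3-C7, 1.75 Å, are about the same, and O1-C7 at the transition state of the methyl member, 1.70 Å, and O3-C7, 1.72 Å, are about the same. With an oxygen on C4, O1-C7 at the transition state of the ethoxy member, 1.72 Å, and O3-C7, 1.71 Å, are about the same, and O3-C7 and O1-C7 are about equally far along at the transition state of the ethoxy member.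

Does the charge on the receiving oxygen vary with the group on C4? The optimised structures carry a charge of -0.39 e on O1 at the transition state of the fluoro member and a charge of -0.39 e on O1 at the transition state of the chloro member. Beside these stand a charge of -0.38 e on O1 at the transition state of the bromo member and a charge of -0.39 e on O1 at the transition state of the ethoxy member. The two members with a carbon on C4 have a charge of -0.37 e on O1 at the transition state of the trifluoromethyl member and a charge of -0.38 e on O1 at the transition state of the methyl member.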